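`O=[C:6]=[CH:7]F.C[Si](C)(C)CC[CH:2]=[O:5]`

Two new bonds have to form in this step, C7-C2 and C6-O5. C7-C6 drops to a single bond, and C2-O5 drops to a single bond. The partners are the fluoroketene `O=[C:6]=[CH:7]F` and the aldehyde `C[Si](C)(C)CC[CH:2]=[O:5]`. In the ketene, C7 carries the fluorine and one hydrogen, and C6 carries the terminal oxygen. In the aldehyde, two methylene groups separate the trimethylsilyl group from the carbonyl carbon C2. The new bond C7-C2 joins the fluorine-bearing carbon to that carbonyl carbon, and the new bond C6-O5 joins the ketene carbon C6 to the aldehyde oxygen. The product `C[Si](C)(C)CC[C@@H:2]1[C@H:7](F)[C:6](=O)[O:5]1` contains a four-membered ring of C2, C7, C6 and O5, with the fluorine on C7, the carbonyl group at C6 and the silyl-bearing chain on C2.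

The saddle point and the minima on both sides were optimised at B3LYP-D3(BJ)/def2-SVP in the gas phase. Every other level here is a single point on those structures. How high is the barrier at the level of the optimisation, and what do the four other levels give for this saddle point? What happens to the reaction energy from level to level? What follows is electronic energy at B3LYP-D3(BJ)/def2-SVP in the gas phase wherever nothing else is named, with each barrier counted from the separated molecules. For the addition of the aldehyde to the ketene, the calculation finds a barrier of 8.5 kcal/mol in electronic energy above the separated molecules at B3LYP-D3(BJ)/def2-SVP in the gas phase. The first single point yields a barrier of 9.9 kcal/mol in electronic energy above the separated molecules at B3LYP-D3(BJ)/def2-TZVP//B3LYP-D3(BJ)/def2-SVP in the gas phase. The second yields a barrier of 12.9 kcal/mol in electronic energy above the separated molecules at M06-2X/6-311+G(d,p)//B3LYP-D3(BJ)/def2-SVP in the gas phase. The third assigns this saddle point a barrier of 12.1 kcal/mol in electronic energy above the separated molecules at ωB97X-D/def2-SVP//B3LYP-D3(BJ)/def2-SVP in the gas phase. The fourth assigns it a barrier of 13.3 kcal/mol in electronic energy above the separated molecules at ωB97X-D/def2-TZVP//B3LYP-D3(BJ)/def2-SVP in the gas phase.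

Now the reaction energies, in the same order of levels. Formation of the ring comes with a -45.5 kcal/mol reaction energy in electronic energy between the separate, relaxed molecules of the two sides at B3LYP-D3(BJ)/def2-SVP in the gas phase. The first single point yields a -39.8 kcal/mol reaction energy in electronic energy between the separate, relaxed molecules of the two sides at B3LYP-D3(BJ)/def2-TZVP//B3LYP-D3(BJ)/def2-SVP in the gas phase. The second yields a -45.3 kcal/mol reaction energy in electronic energy between the separate, relaxed molecules of the two sides at M06-2X/6-311+G(d,p)//B3LYP-D3(BJ)/def2-SVP in the gas phase. The third gives the ring a -51.1 kcal/mol reaction energy in electronic energy between the separate, relaxed molecules of the two sides at ωB97X-D/def2-SVP//B3LYP-D3(BJ)/def2-SVP in the gas phase. The fourth gives it a -45.7 kcal/mol reaction energy in electronic energy between the separate, relaxed molecules of the two sides at ωB97X-D/def2-TZVP//B3LYP-D3(BJ)/def2-SVP in the gas phase.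

How far does each barrier lie from the one at the level of the optimisation? Starting with the first single point, in electronic energy in the gas phase, the change from B3LYP-D3(BJ)/def2-SVP to B3LYP-D3(BJ)/def2-TZVP//B3LYP-D3(BJ)/def2-SVP raises the barrier, counted from the separated molecules, by 1.4 kcal/mol. For the second, in electronic energy in the gas phase, the change from B3LYP-D3(BJ)/def2-SVP to M06-2X/6-311+G(d,p)//B3LYP-D3(BJ)/def2-SVP raises the barrier, counted from the separated molecules, by 4.5 kcal/mol. For the third, in electronic energy in the gas phase, the change from B3LYP-D3(BJ)/def2-SVP to ωB97X-D/def2-SVP//B3LYP-D3(BJ)/def2-SVP raises the barrier, counted from the separated molecules, by 3.7 kcal/mol. For the fourth, in electronic energy in the gas phase, the change from B3LYP-D3(BJ)/def2-SVP to ωB97X-D/def2-TZVP//B3LYP-D3(BJ)/def2-SVP raises the barrier, counted from the separated molecules, by 4.8 kcal/mol.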